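`C[N+:7](C)([CH2:5][CH3:8])[CH-:6][c:1]1c(F)c(F)c(F)c(F)c1F`

You have three drawn bonds to deal with in this step: H8-C6, H8-C8 and C5-N7. Look at where they stand: `C[N+:7](C)([CH2:5][CH3:8])[CH-:6][c:1]1c(F)c(F)c(F)c(F)c1F>>[CH2:8]=[CH2:5].C[N:7](C)[CH2:6][c:1]1c(F)c(F)c(F)c(F)c1F`. As drawn, from left to right, this step is an alpha',beta elimination of a free ammonium ylide over five centres, the ylide carbon taking the beta hydrogen, giving an alkene and a tertiary amine. What do you start from? One molecule, `[CH3:8][CH2:5][N+:7](C)(C)[CH-:6][c:1]1c(F)c(F)c(F)c(F)c1F`, with a formal positive charge on N7 and a formal negative charge on the carbon next to it, C6. Two methyl groups sit on N7, and N7 also bears an ethyl group, with C5 as its methylene carbon and C8 as its methyl carbon. H8 is one of the three hydrogens on C8. C6 carries one hydrogen of its own and is bonded to C1 of a benzene ring, and each of the other five ring carbons bears a fluorine atom. What do you end with? Two molecules: ethene, `[CH2:8]=[CH2:5]`, and a tertiary amine, `C[N:7](C)[CH2:6][c:1]1c(F)c(F)c(F)c(F)c1F`. Take the new bond: H8-C6 forms, and C6 has two hydrogens and no formal charge in the amine. Which bonds are gone? H8-C8 breaks, and C5-N7 breaks, with N7 neutral in the amine. And what becomes of the two carbons of the ethyl group? C8-C5 rises to a double bond, and each of these carbons has two hydrogens in the ethene.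

Both reaction energies are taken between the separate, relaxed molecules of the two sides, the reactant side's energy being taken off the product side's; throughout this class one molecule becomes two; a single level serves throughout, B3LYP-D3(BJ)/def2-SVP in the gas phase, for geometries and harmonic frequencies too. In electronic energy the reaction energy is -21.7 kcal/mol, with zero-point energy -25.2 kcal/mol: this step's correction comes to -3.5 kcal/mol. Every vibration keeps some energy even at absolute zero, its zero-point energy; where one molecule splits, some of its vibrations turn into translation and rotation of the two parts, which takes from the product side's zero-point energy. For the 8,144 computed steps of whatever class in which one molecule becomes two, the largest with 24 non-hydrogen atoms, the corrections centre on a median of -3.8 kcal/mol, with four in five between -5.0 kcal/mol and -2.4 kcal/mol; a step of an unknown class can go by this: take 3.8 kcal/mol off its electronic reaction energy, give or take 1.4 kcal/mol. In this class by itself 34 steps are counted: a median correction of -3.4 kcal/mol, with four in five from -3.7 kcal/mol to -3.0 kcal/mol; the step told here stands inside that range. With the class known, take 3.4 kcal/mol off a further step's electronic reaction energy to get the one with zero-point energy, with a margin of 0.4 kcal/mol (how far that range reaches from its median); it is the correction's spread that the margin measures: how accurate the reaction energy is at this level is another matter. For this step the count of molecules alone leads to -25.5 kcal/mol, the calculation to -25.2 kcal/mol: a gap of 0.3 kcal/mol, inside the count's margin of 1.4 kcal/mol. With the class's median instead, -21.7 kcal/mol less 3.4 kcal/mol makes -25.1 kcal/mol, 0.1 kcal/mol away from the computed -25.2 kcal/mol, inside the class's margin of 0.4 kcal/mol; of the two the class's rule lands nearer.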